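I start where the forecaster started. It could see the drawn structures, the bonds that change and what was asked. It could see no number from the calculation. The reaction is `C[NH:7][CH2:3][C:6](C)(N)[NH:8]O>>C[NH:7][C:6](C)(N)[CH2:3][NH:8]O`.

I read the labels. In the reactant, N7 carries a methyl group and sits on the methylene carbon C3. Next to C3 stands C6, which carries a methyl group, an amino group and N8. N8 carries a hydroxyl group. In the product, N7 sits on C6 and N8 sits on C3. So the two nitrogens trade carbons. C6-N8 breaks and C3-N7 breaks. C6-N7 forms and C3-N8 forms. The ring at the transition state has four atoms: C3, C6, N7 and N8.

Now the forecaster's reasoning. The forecaster pictured a concerted swap with both nitrogens bridging the two carbons. It reasoned that two strong bonds would have to stretch a long way before the new ones gained strength. It judged such a swap to be intrinsically costly. The forecaster thought the amino group on C6 should ease the loss of C6-N8. It expected the plain methylene C3 to offer no such help. The forecaster reasoned that reactant and product would be nearly balanced. The transition state should then sit roughly midway between them. It expected C3-N7 to be slightly shorter than C3-N8 at that point. It judged N8 to be the weaker partner.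

I turn to the calculation. Unless something else is named, an energy here is an electronic energy at ωB97M-V/def2-TZVP on geometries from B3LYP-D3(BJ)/def2-SVP in the gas phase, and a barrier is counted from the minimum at the reactant end of the path. The height comes first. The calculation gives a 99.6 kcal/mol barrier in electronic energy above the minimum at the reactant end of the path at ωB97M-V/def2-TZVP//B3LYP-D3(BJ)/def2-SVP in the gas phase. The blind forecast of 52.0 kcal/mol for the barrier in electronic energy above the minimum at the reactant end of the path at ωB97M-V/def2-TZVP//B3LYP-D3(BJ)/def2-SVP in the gas phase came out 47.6 kcal/mol too low. Across the whole step, I get a reaction energy in electronic energy between the minima at the two ends of the path at ωB97M-V/def2-TZVP//B3LYP-D3(BJ)/def2-SVP in the gas phase that comes to 0.9 kcal/mol.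

Now the geometry. I begin with the new bond at the methylene carbon. The product end of the path has C3-N8 at 1.46 Å at the product end of the path. The optimised saddle point has C3-N8 at 2.03 Å at the transition state. The forecast of 2.15 Å for C3-N8 came out 0.12 Å too long, which counts as a hit.

Next I take the bond that breaks at that same carbon. The reactant end of the path has C3-N7 at 1.45 Å at the reactant end of the path. The saddle point has C3-N7 at 2.02 Å at the transition state. The forecast of 2.05 Å for C3-N7 came out 0.03 Å too long, which counts as a hit.

That leaves the pair at the other carbon. There the saddle point has C6-N7 at 2.25 Å and C6-N8 at 2.45 Å.

Lengths alone leave me short of a measure of progress, so I need bond orders. By bond order is meant the Wiberg bond order in the IAO basis, by charge the IAO charge, at B3LYP-D3(BJ)/def2-SVP. The pair at the methylene carbon shows a C3-N8 bond order of 0.38 at the transition state and a C3-N7 bond order of 0.41. The pair at the other carbon shows a C6-N7 bond order of 0.15 and a C6-N8 bond order of 0.15.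

I convert these to progress. C3-N8 stands at 37% of its change in bond order, and C3-N7 stands at 62% of its change in bond order. C6-N7 stands at 13% of its change in bond order, and C6-N8 stands at 87% of its change in bond order. On average the four forming and breaking bonds stand at 50% of their change in bond order. The saddle point has a synchronicity of 0.67 at the transition state. Along the path the bonds change in one stage. As to its position between the two ends, the blind forecast that the transition state would be central holds: the transition state is central.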